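`COC(=O)[c:6]1nc[cH:5][n:4][n:3]1.Cl[C:9]#[CH:7]`

Starting from who sits where. The methyl ester group stands on C6, whose ring neighbours are N3 and an unlabelled ring nitrogen. C5 stands opposite C6 in the ring, bears a hydrogen and has N4 as a neighbour. On the alkyne, C9 bears chlorine and C7 bears hydrogen. The step as drawn: `COC(=O)[c:6]1nc[cH:5][n:4][n:3]1.Cl[C:9]#[CH:7]>>COC(=O)[c:6]1nc[cH:5][c:9](Cl)[cH:7]1.[N:4]#[N:3]`. As drawn, from left to right, this step is a Diels-Alder reaction of a triazine or pyridazine with an alkyne in which dinitrogen leaves in the same kinetic step. From the saddle point the path followed at this level leads down to the aromatic ring and dinitrogen and passes the bicyclic adduct's geometry without stopping at a minimum. The left-hand molecule is a six-membered ring with three nitrogens, N3 and N4 bonded to each other. Its partner is chloroacetylene, a two-carbon alkyne. C6-C7 forms, joining the hydrogen-bearing alkyne end to the ester-bearing carbon. C5-C9 forms, joining the chlorine-bearing end to C5. C6-N3 breaks and N4-C5 breaks, and N3 and N4 leave as dinitrogen, with a triple bond between them. What is new is a pyridine ring holding C7-C9, a triple bond in the alkyne and a ring bond now. Barriers from the separated molecules, in electronic energy, in the gas phase, on geometries optimised at B3LYP-D3(BJ)/def2-SVP. 23.3 kcal/mol at M06-2X/def2-TZVP, 22.5 kcal/mol at ωB97M-V/def2-TZVP: this step's barrier moves by -0.8 kcal/mol between the two. In its class 296 steps are computed alike, median move -0.5 kcal/mol; the middle eight tenths reach from -1.0 kcal/mol to -0.1 kcal/mol: this step lies inside that span. At -0.5 kcal/mol the class's median move adds little, so the allowance matters most; take the barrier at M06-2X/def2-TZVP of a next step computed alike and add the median of its class; the barrier at ωB97M-V/def2-TZVP should lie within 0.5 kcal/mol of that: of the steps counted, eight of ten or more bear that out. Before anything is added, this step's two barriers stand 0.8 kcal/mol apart; the sum comes to 22.8 kcal/mol with the median, 0.3 kcal/mol away: within the allowance. This step belongs to the 296 steps counted.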